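I start with the drawing. `Clc1ccc([N:9]=[N+:6]=[N-:4])cc1` has a para-chlorophenyl ring on N9, N6 in the middle of the nitrogen chain, and N4 bare at the free end. The chlorine stands on the ring, opposite N9. `C[Se][CH:5]=[CH2:7]` has a methylseleno group on C5, and C7 is a bare methylene end. Each carbon of the double bond can meet either end of the nitrogen chain, so I have a fork with two orientations.

I write both down. The substituted carbon at substituted nitrogen path is `Clc1ccc([N:9]=[N+:6]=[N-:4])cc1.C[Se][CH:5]=[CH2:7]>>C[Se][C@@H:5]1[N:9](c2ccc(Cl)cc2)[N:6]=[N:4][CH2:7]1`. Here N9-C5 forms and N4-C7 forms. The substituted carbon at terminal nitrogen path is `Clc1ccc([N:9]=[N+:6]=[N-:4])cc1.C[Se][CH:5]=[CH2:7]>>C[Se][C@H:5]1[N:4]=[N:6][N:9](c2ccc(Cl)cc2)[CH2:7]1`. Here N9-C7 forms and N4-C5 forms. On each path C5-C7 drops to a single bond and N9-N6 drops to a single bond. On each path the reacting atoms form a ring of five atoms at the transition state. In the drawn products C5 sits next to N9 on one path and next to N4 on the other. A fork like this needs two transition states, and I take them one at a time.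

Which way round should it go? The forecaster reasoned that the filled orbital of the double bond would meet the empty orbital of the azide. It reasoned that the selenium would push density onto C7. The forecaster thought that the empty orbital would be largest on N4. The forecaster expected that C7 would bond to N4 and that C5 would bond to N9. The forecaster thought that the opposite orientation would mismatch the charges and raise the barrier. The forecaster expected that the methylseleno group and the aryl ring on adjacent ring atoms would trim this preference and leave it standing. The forecaster judged that the substituted carbon at substituted nitrogen path would have the lower barrier. The forecaster guessed a clear size for the gap between the two barriers.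

The level is ωB97M-V/def2-TZVP//B3LYP-D3(BJ)/def2-SVP in the gas phase, the energies are given in electronic energy and a barrier is counted from the separated molecules, unless something else is named. As to the two barriers, the blind forecast that the substituted carbon at substituted nitrogen path would have the lower barrier holds: the barrier in electronic energy above the separated molecules at ωB97M-V/def2-TZVP//B3LYP-D3(BJ)/def2-SVP in the gas phase on the substituted carbon at terminal nitrogen path, 21.0 kcal/mol, is higher than that on the substituted carbon at substituted nitrogen path, 19.7 kcal/mol. The blind forecast of 3.0 kcal/mol for the gap by which the substituted carbon at substituted nitrogen path would lie below the other, both barriers taken in electronic energy above the separated molecules at ωB97M-V/def2-TZVP//B3LYP-D3(BJ)/def2-SVP in the gas phase, came out 1.7 kcal/mol too large, which counts as a hit.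

The substituted carbon at substituted nitrogen path is favoured over the substituted carbon at terminal nitrogen path, of the paths computed. I write down the gap: the barrier in electronic energy above the separated molecules at ωB97M-V/def2-TZVP//B3LYP-D3(BJ)/def2-SVP in the gas phase of the substituted carbon at terminal nitrogen path lies 1.3 kcal/mol above that of the substituted carbon at substituted nitrogen path. I move to a second level of theory. The barrier in electronic energy above the separated molecules at B3LYP-D3(BJ)/def2-SVP in the gas phase on the substituted carbon at substituted nitrogen path, 12.6 kcal/mol, is lower than that on the substituted carbon at terminal nitrogen path, 15.0 kcal/mol. Then I check the two products. The reaction energy in electronic energy between the separate, relaxed molecules of the two sides at ωB97M-V/def2-TZVP//B3LYP-D3(BJ)/def2-SVP in the gas phase on the substituted carbon at substituted nitrogen path, -31.8 kcal/mol, and that on the substituted carbon at terminal nitrogen path, -31.2 kcal/mol, are about the same.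

Next I go inside the two transition states. Bond orders are Wiberg bond orders in the IAO basis and charges are IAO charges, at B3LYP-D3(BJ)/def2-SVP. The transition state is early in both paths. How far have the new bonds come? N9-C5 stands at 27% of its change in bond order at the transition state of the substituted carbon at substituted nitrogen path, and N4-C7 stands at 43% of its change in bond order. At the transition state of the substituted carbon at substituted nitrogen path, N4-C7 is further along than N9-C5. I turn to the substituted carbon at terminal nitrogen path. N9-C7 stands at 36% of its change in bond order at the transition state of the substituted carbon at terminal nitrogen path, and N4-C5 stands at 35% of its change in bond order. At the transition state of the substituted carbon at terminal nitrogen path, N9-C7 and N4-C5 are about equally far along.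

Now the charges, and I stay on this path. Its carbons carry -0.24 e on C7 at the transition state of the substituted carbon at terminal nitrogen path and -0.28 e on C5. On the substituted carbon at substituted nitrogen path the carbons carry -0.25 e on C5 at the transition state of the substituted carbon at substituted nitrogen path and -0.29 e on C7. I compare the nitrogen ends. The charge on N4 at the transition state of the substituted carbon at substituted nitrogen path, -0.15 e, and that at the transition state of the substituted carbon at terminal nitrogen path, -0.16 e, are about the same. Now N9, with the aryl ring on it. The charge on N9 at the transition state of the substituted carbon at substituted nitrogen path, -0.21 e, is more negative than that at the transition state of the substituted carbon at terminal nitrogen path, -0.16 e.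

Does the charge on N9 at the transition state go along with the barrier here?

In this pair the lower barrier in electronic energy above the separated molecules at ωB97M-V/def2-TZVP//B3LYP-D3(BJ)/def2-SVP in the gas phase goes with the more negative charge on N9 at the transition state.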